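`C[c:1]1[n:7][cH:3][cH:9][n:2][n:11]1.CCC[CH:8]=[CH2:6]`

The bonds to make are C1-C8 and C9-C6, and no bond breaks outright, in the step `C[c:1]1[n:7][cH:3][cH:9][n:2][n:11]1.CCC[CH:8]=[CH2:6]>>CCC[C@@H:8]1[C@:1]2(C)[N:7]=[CH:3][C@@H:9]([N:2]=[N:11]2)[CH2:6]1`. Start with the ring partner, `C[c:1]1[n:7][cH:3][cH:9][n:2][n:11]1`: six ring atoms, running C1, N7, C3, C9, N2, N11 and back to C1, three of them carbon and three nitrogen. C1 carries the methyl group; C3 and C9 carry one hydrogen each. Worth noting: C1 and C9 are opposite corners of the ring, with two atoms between them either way round, N7 and C3 on one side, N11 and N2 on the other. The other partner, `[CH2:6]=[CH:8]CCC`, has its double bond between C8, which carries the propyl chain, and C6, the methylene end. Its two carbons span those opposite corners: C1-C8 closes at the methyl-bearing carbon, C9-C6 at the ring carbon next to N2.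

Now the bookkeeping at the remaining bonds. C8-C6 drops to a single bond. In the ring, C1-N11, N2-C9, C1-N7 and C3-C9 each drop to a single bond, while N11-N2 rises to a double bond and N7-C3 rises to a double bond. Every atom stays, all the ring nitrogens included, and the product is `CCC[C@H:8]1[CH2:6][C@H:9]2[CH:3]=[N:7][C@:1]1(C)[N:11]=[N:2]2`. C1 ends with four single bonds, to the methyl carbon, N7, N11 and C8. C9 has four as well, to C3, N2, C6 and its hydrogen. Three two-atom bridges now join C1 and C9: N7 and C3, N11 and N2, C8 and C6. The propyl-bearing C8 stands next to the methyl-bearing C1, and C6 stays a methylene group, now between C8 and C9.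

Each number in a solvent rests on single points at the gas-phase geometries, in electronic energy at B3LYP-D3(BJ)/def2-SVP, and is set against the gas phase; the barrier is counted from the complex of the two partners; up to 0.5 kcal/mol counts as about the same. The calculation gives the step a barrier of 22.5 kcal/mol in the gas phase. The conductor-like model lowers the barrier by 0.6 kcal/mol in acetonitrile and lowers it by 0.3 kcal/mol in toluene: the second counts as about the same as in the gas phase. SMD lowers the barrier by 0.2 kcal/mol in acetonitrile and raises it by 0.4 kcal/mol in toluene: both count as about the same as in the gas phase. The two continuum models part most for toluene: SMD gives a barrier 0.7 kcal/mol higher than the conductor-like model. By charge is meant the IAO charge. The labelled atoms are C1, N7, C3, C9, N2 and N11 of the ring and C8 and C6 of the partner with the double bond, and the bonds changing at them are C1-C8 and C9-C6, which form, C8-C6, C1-N11, N2-C9, C1-N7 and C3-C9, which drop to a single bond, and N11-N2 and N7-C3, which rise to a double bond. The labelled atoms bear about as much charge, whatever its sign, at the transition state as at the reactant end of the path. In every 100 steps computed alike whose labelled atoms bear about as much charge, signs aside, at the transition state, acetonitrile in the conductor-like model lowers the barrier in 51, raises it in 16 and leaves it about the same in 33: this step belongs to the 51 with the lower barrier; in SMD acetonitrile leaves this step's barrier about the same.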